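Notes to self on this one, structures first. At the reactant end of the path the molecule is the left side of this drawing, every bond still as written there: `C[N+:10](=[CH2:8])[CH-:2]/[C:3](C)=[C:6](/C=O)[CH3:5]>>C[N:10]([CH3:8])/[CH:2]=[C:3](/C)[C:6](C=O)=[CH2:5]`. Walk along the chain on the left. N10 carries a methyl group, holds the formal plus charge and is double-bonded to the methylene carbon C8. Its third neighbour is C2, which bears one hydrogen and the formal minus charge. C2 is joined to C3, and C3 carries a methyl group and is double-bonded to C6. C6 bears a formyl group and the methyl carbon C5, and H5 is one of the three hydrogens on C5. So C8, N10 and C2 make up the ylide, C3 and C6 the vinyl group on it.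

The step drawn here, read from left to right, is a [1,6] shift of hydrogen from a methyl group, cis to the dipole on the far carbon of the vinyl group, to the methylene end of a vinyl azomethine ylide, giving an N-methyl-1-aminodiene.

Two bonds are marked as changing at the hydrogen: H5-C8 forms and H5-C5 breaks. H5 has to get from C5 to C8, with C6, C3, C2 and N10 lying between them along the chain. On the right side C8 is a methyl carbon on N10, and C5 is a methylene end on C6. The drawing redraws the chain as well: C3-C2 rises to a double bond, C5-C6 rises to a double bond, C6-C3 drops to a single bond and N10-C8 drops to a single bond. The right side has no formal charges.

Conventions for what comes now: the setting, unless another is named: electronic energy, B3LYP-D3(BJ)/def2-SVP, the gas phase, with a barrier measured from the minimum at the reactant end of the path. Also, the bond orders are of Wiberg's kind, in the IAO basis and the charges are IAO charges.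

On to the path, and the atoms to watch are H5, C5 and C8: 4% into the stretch of the path in which the bonds change, the electronic energy at B3LYP-D3(BJ)/def2-SVP in the gas phase stands at 1.4 kcal/mol above the minimum at the reactant end of the path; H5-C8 is 1.91 Å long (bond order 0.10), H5-C5 is 1.13 Å long (0.85).

Where does the transition state lie? 43% of the stretch of the path in which the bonds change lies before the transition state. The two forming and breaking bonds have made 40% of their change in bond order at the transition state, on average: by that measure (under 40% early, over 60% late) it is central; where it lies on the way, in per cent of the stretch, is another measure.

How high is it? Computed, the climb comes out as a 5.2 kcal/mol barrier in electronic energy above the minimum at the reactant end of the path at B3LYP-D3(BJ)/def2-SVP in the gas phase. Next to it stands a 7.4 kcal/mol barrier in electronic energy above the minimum at the reactant end of the path at ωB97M-V/def2-TZVP//B3LYP-D3(BJ)/def2-SVP in the gas phase.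

The path has a single stage.

Back to H5, C5 and C8 for a further point of the path: 97% into the stretch of the path in which the bonds change, the electronic energy at B3LYP-D3(BJ)/def2-SVP in the gas phase stands at 9.2 kcal/mol below the minimum at the reactant end of the path; H5-C8 is 1.11 Å long (bond order 0.88), H5-C5 is 1.96 Å long (0.06).

From the point at 97% of that stretch the energy has 4.5 kcal/mol yet to fall to the minimum at the product end of the path. The calculation gives a -13.7 kcal/mol reaction energy in electronic energy between the minima at the two ends of the path at B3LYP-D3(BJ)/def2-SVP in the gas phase.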